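The reactant is a five-membered ring with one N-H unit, four ring carbons, an amino group and a formyl group: `N[c:2]1c[nH:8][c:1]([CH:4]=O)[cH:7]1>>N[C:2]1=C[NH+:8]=[C-:1][CH:7]1[CH:4]=O`. As drawn, the formyl group leaves the ring carbon next to nitrogen and lands on the neighbouring ring carbon, which keeps its hydrogen. C4-C7 forms and C1-C4 breaks. The product is drawn with a positive formal charge on nitrogen and a negative one on the vacated carbon.

In e, and in the order reactant end of the path, transition state, product end, the labelled atoms bear these IAO charges, at B3LYP-D3(BJ)/def2-SVP: C4 0.22, 0.26, 0.28; C1 0.00, -0.20, -0.23; C7 -0.21, -0.17, -0.19; C2 0.08, 0.09, 0.10; N8 -0.20, -0.18, -0.16. C1 is the ring carbon between the N-H unit and C7, the one that carries the formyl group in the reactant and is drawn with the negative formal charge in the product; among the labelled atoms C1 has become more negative by 0.20 e on the way to the transition state, more than any other. Of the whole shift in charge on the labelled atoms the larger part lies before the transition state.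

The Wiberg bond orders (IAO basis, at B3LYP-D3(BJ)/def2-SVP) of the bonds that change, again at the reactant end of the path, the transition state and the product end: C4-C7 0.01, 0.62, 0.98; C1-C4 1.11, 0.43, 0.02; C1-C7 1.40, 1.11, 1.01; N8-C1 1.19, 1.39, 1.63; C2-C7 1.34, 1.10, 0.98. The formyl carbon C4 is the atom common to the bonds that form or break, and the synchronicity at the transition state is 0.99: it is counted only over the bonds that form or break (C4-C7 and C1-C4), not over those that only change their order, and 1 would mean that all of them have gone through the same share of their change in bond order. Reactant end of the path, transition state, product end: in that order, the sum of the Wiberg orders of the changing bonds that end at one atom: C1 (C1-C4, C1-C7 and N8-C1): 3.70, 2.93, 2.66, the transition state's neither the lowest nor the highest of the three by as much as 0.10. With C4, C1 and C7 joined in a three-membered ring at the transition state, the calculation finds a 63.0 kcal/mol barrier in electronic energy above the minimum at the reactant end of the path at ωB97M-V/def2-TZVP//B3LYP-D3(BJ)/def2-SVP in the gas phase.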